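Start with what you can read off the drawing of `C=C[C@H](OC#N)c1cccc(Cl)c1`, and take the labelled form beside it, `Clc1cccc([C@H:8]([CH:6]=[CH2:2])[O:1][C:7]#[N:3])c1`. C8 carries four things: a hydrogen, a chlorophenyl ring with its chlorine meta to C8, the vinyl group made of C6 and C2, and the oxygen O1. What sits on O1? A cyano group, with C7 joined to O1 and N3 at its far end. C2 is a bare methylene end. Can you see how these two ends reach each other? Count along the chain from N3 through C7, O1, C8 and C6 to C2: a bond between N3 and C2 closes a ring of six reacting atoms at the transition state.

Which bonds change? N3-C2 forms and O1-C8 breaks. C7-O1 rises to a double bond, and C8-C6 rises to a double bond. C6-C2 drops to a single bond, and N3-C7 drops to a double bond. Where, then, is the fork? Both paths make and break the same bonds, and you can follow them in `Clc1cccc([C@H:8]([CH:6]=[CH2:2])[O:1][C:7]#[N:3])c1>>Clc1cccc(/[CH:8]=[CH:6]\[CH2:2][N:3]=[C:7]=[O:1])c1`. They go by the name of the alkene they end in. The Z-alkene path ends in `[O:1]=[C:7]=[N:3][CH2:2]/[CH:6]=[CH:8]\c1cccc(Cl)c1`, and the E-alkene path ends in `[O:1]=[C:7]=[N:3][CH2:2]/[CH:6]=[CH:8]/c1cccc(Cl)c1`. The two products differ in the arrangement about the double bond between C8 and C6.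

What should you expect from the structures alone? The forecaster pictured the aryl ring on C8 as pseudo-equatorial on the way to the E-alkene and pseudo-axial on the way to the Z-alkene. A pseudo-axial ring would press against the cyanate bridge and, the forecaster mistakenly thought, the hydrogen on C6; the hydrogen it would crowd is in fact the inward one on C2. The forecaster argued that the ring would also conjugate best with the developing positive character at C8 in the pseudo-equatorial arrangement. The forecaster reasoned that the linear cyanate group would give long partial bonds and soften that penalty. The forecaster expected that the E-alkene path would lie lower, by a gap of moderate size.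

A word on the energies: barriers are counted from the reactant at its lowest located minimum; unless something else is named they are given in electronic energy, in the gas phase, at ωB97M-V/def2-TZVP//B3LYP-D3(BJ)/def2-SVP. On the direction: the blind forecast that the E-alkene path would have the lower barrier holds: the barrier in electronic energy above the reactant at its lowest located minimum at ωB97M-V/def2-TZVP//B3LYP-D3(BJ)/def2-SVP in the gas phase on the E-alkene path, 15.2 kcal/mol, is lower than that on the Z-alkene path, 18.4 kcal/mol. The blind forecast of 3.0 kcal/mol for the gap by which the E-alkene path would lie below the other, both barriers taken in electronic energy above the reactant at its lowest located minimum at ωB97M-V/def2-TZVP//B3LYP-D3(BJ)/def2-SVP in the gas phase, came out 0.2 kcal/mol too small, which counts as a hit.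

At the fork, the E-alkene path is favoured over the Z-alkene path, of the paths computed. Stated as a gap between the two saddle points, the barrier in electronic energy above the reactant at its lowest located minimum at ωB97M-V/def2-TZVP//B3LYP-D3(BJ)/def2-SVP in the gas phase of the E-alkene path lies 3.2 kcal/mol below that of the Z-alkene path. Where do the two products stand? The reaction energy in electronic energy between the separate, relaxed molecules of the two sides at ωB97M-V/def2-TZVP//B3LYP-D3(BJ)/def2-SVP in the gas phase on the E-alkene path, -28.9 kcal/mol, is lower than that on the Z-alkene path, -27.1 kcal/mol. A second pair of barriers belongs here: the barrier in electronic energy above the reactant at its lowest located minimum at B3LYP-D3(BJ)/def2-SVP in the gas phase on the Z-alkene path, 12.3 kcal/mol, is higher than that on the E-alkene path, 9.7 kcal/mol.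

Now go to the saddle points. What has happened to N3-C2 and O1-C8 by then? For this part of the case, by bond order is meant the Wiberg bond order in the IAO basis, by charge the IAO charge, at B3LYP-D3(BJ)/def2-SVP. The Z-alkene saddle point has lengths of 2.56 Å for N3-C2 and 2.04 Å for O1-C8 at the Z-alkene transition state. O1-C8 is further along than N3-C2 at the Z-alkene transition state. Turn to the other path. The E-alkene saddle point has lengths of 2.66 Å for N3-C2 and 1.99 Å for O1-C8 at the E-alkene transition state, and at the E-alkene transition state, O1-C8 is further along than N3-C2. Where on the path do these structures stand? The transition state is early in both paths. What about the charges on the four atoms at the ends of those bonds? The two paths are about the same in the charge on N3, the charge on O1, the charge on C8 and the charge on C2, all at the transition state.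

That leaves you the lengths to set side by side. Take the breaking bond: O1-C8 at the E-alkene transition state, 1.99 Å, is shorter than that bond at the Z-alkene transition state, 2.04 Å. Now the forming bond: N3-C2 at the Z-alkene transition state, 2.56 Å, is shorter than that bond at the E-alkene transition state, 2.66 Å. How does the N3-C2 distance at the transition state go with the barrier here?

In this pair the lower barrier in electronic energy above the reactant at its lowest located minimum at ωB97M-V/def2-TZVP//B3LYP-D3(BJ)/def2-SVP in the gas phase goes with the longer N3-C2 distance at the transition state.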